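Look first at the groups around the reacting atoms in `Fc1ccccc1[C:7]#[N+:5][O-:8].C1CC1[C:2]#[CH:4]>>Fc1ccccc1-[c:7]1[n:5][o:8][cH:4][c:2]1C1CC1`. C7 carries a benzene ring with a fluorine on the ring carbon next to the point of attachment. N5 links C7 to O8; N5 bears the formal positive charge and O8 the formal negative one. On the other partner, C2 carries a cyclopropyl group and C4 carries a hydrogen. What must happen? Two bonds form, C7-C2 and O8-C4, and the product has a five-membered ring made of C7, N5, O8, C4 and C2.

The step drawn here, read from left to right, is a 1,3-dipolar cycloaddition of a nitrile oxide to an alkyne.

What barrier would you forecast from the structures alone? The forecaster judged that the fluorinated aryl group on C7 should have a small effect on the barrier. The forecaster reasoned that the cyclopropyl group on C2 should offer little hindrance at that carbon. It thought that distorting the linear alkyne should cost energy. And the reaction energy? The forecaster reasoned that it should be negative because two pi bonds are traded for two sigma bonds. It also expected the new ring to add aromatic stabilisation.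

One convention before any number: unless the sentence names something else, read every energy as electronic energy at ωB97M-V/def2-TZVP on geometries from B3LYP-D3(BJ)/def2-SVP in the gas phase and every barrier as measured from the separated molecules.

How high is the climb, then? The calculation gives a 15.3 kcal/mol barrier at ωB97M-V/def2-TZVP//B3LYP-D3(BJ)/def2-SVP in the gas phase, in electronic energy, above the separated molecules. The blind forecast of 13.0 kcal/mol for the barrier in electronic energy above the separated molecules at ωB97M-V/def2-TZVP//B3LYP-D3(BJ)/def2-SVP in the gas phase turned out 2.3 kcal/mol too low.

Is that the only way to count? Two partners can also be counted from the complex that they form. Measured that way, the step has a 20.0 kcal/mol barrier at ωB97M-V/def2-TZVP//B3LYP-D3(BJ)/def2-SVP in the gas phase, in electronic energy, above the complex of the two partners. How far apart do the two zeros lie at the level of the geometries? Counted from the complex of the two partners the barrier in electronic energy at B3LYP-D3(BJ)/def2-SVP in the gas phase is 6.5 kcal/mol higher than counted from the separated molecules. Keep basis-set superposition in mind: with a double-zeta basis, partners that sit close use each other's basis functions, so the complex and the saddle point both come out a few kcal/mol too low relative to the separated molecules.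

What happens when you keep the structures and change the method? Let us go through that next.

Keeping the structures of the saddle point and of the minima on both sides as B3LYP-D3(BJ)/def2-SVP gave them, the barrier in electronic energy above the separated molecules in the gas phase is 11.3 kcal/mol at B3LYP-D3(BJ)/def2-SVP, 14.5 kcal/mol at B3LYP-D3(BJ)/def2-TZVP, 11.7 kcal/mol at PBE0-D3(BJ)/def2-SVP, 18.0 kcal/mol at ωB97X-D/def2-TZVP and 15.3 kcal/mol at ωB97M-V/def2-TZVP. Begin with the basis: from B3LYP-D3(BJ)/def2-SVP to B3LYP-D3(BJ)/def2-TZVP//B3LYP-D3(BJ)/def2-SVP the barrier, counted from the separated molecules, rises by 3.2 kcal/mol; both barriers are in electronic energy in the gas phase. Then the functional alone: from B3LYP-D3(BJ)/def2-SVP to PBE0-D3(BJ)/def2-SVP//B3LYP-D3(BJ)/def2-SVP the barrier, counted from the separated molecules, moves by 0.4 kcal/mol: the two values count as about the same; both barriers are in electronic energy in the gas phase. The third comparison changes functional and basis at once: from B3LYP-D3(BJ)/def2-SVP to ωB97X-D/def2-TZVP//B3LYP-D3(BJ)/def2-SVP the barrier, counted from the separated molecules, rises by 6.7 kcal/mol; both barriers are in electronic energy in the gas phase.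

Where does the step lead? The step shows a reaction energy of -71.8 kcal/mol at B3LYP-D3(BJ)/def2-SVP in the gas phase, in electronic energy, between the minima at the two ends of the path. It has a reaction energy of -77.6 kcal/mol at ωB97M-V/def2-TZVP//B3LYP-D3(BJ)/def2-SVP in the gas phase, in electronic energy, between the minima at the two ends of the path. It also has a reaction energy of -82.9 kcal/mol at ωB97M-V/def2-TZVP//B3LYP-D3(BJ)/def2-SVP in the gas phase, in electronic energy, between the separate, relaxed molecules of the two sides. The blind forecast of -72.0 kcal/mol for the reaction energy in electronic energy between the separate, relaxed molecules of the two sides at ωB97M-V/def2-TZVP//B3LYP-D3(BJ)/def2-SVP in the gas phase turned out 10.9 kcal/mol too high.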